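`FC(F)(F)[C:7]#[N+:2][O-:8].CCS(=O)(=O)[C:9]#[N:1]>>CCS(=O)(=O)[c:9]1[o:8][n:2][c:7](C(F)(F)F)[n:1]1`

`FC(F)(F)[C:7]#[N+:2][O-:8].O=S(=O)(c1ccc(Cl)cc1)[C:9]#[N:1]>>O=S(=O)(c1ccc(Cl)cc1)[c:9]1[o:8][n:2][c:7](C(F)(F)F)[n:1]1`

As drawn, from left to right, either reaction is a 1,3-dipolar cycloaddition of a nitrile oxide to a cyano group.

Same in the ethyl member and the 4-chlorophenyl member: the nitrile oxide and the whole reacting core. The nitrile oxide is a chain of three atoms, C7, N2 and O8, with a triple bond between C7 and N2, a formal plus charge on N2 and a formal minus charge on O8. A trifluoromethyl group sits on C7. The other molecule is a sulfonyl cyanide: C9 is triple-bonded to N1 and single-bonded to a sulfur that carries two oxygens.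

Two bonds form, C7-N1 and O8-C9. Nothing breaks as drawn: C7-N2 and N1-C9 start as triple bonds and end as bonds of the new ring.

The one thing changed is the remaining group on sulfur. In the ethyl member it is an ethyl group, bonded to sulfur through its methylene carbon. In the 4-chlorophenyl member it is a benzene ring bonded directly to sulfur, with chlorine on the ring carbon opposite. Either way, the group is bonded to sulfur and sulfur is bonded to C9, so one atom stands between the changed group and the reacting atom C9.

Each product is an oxadiazole, a ring of five atoms running C9, O8, N2, C7, N1 and back to C9. It has the trifluoromethyl group on C7 and the sulfonyl group on C9, with the ethyl or 4-chlorophenyl group still on sulfur.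

Both members' barriers are counted from the separated molecules; the barriers are given at B3LYP-D3(BJ)/def2-SVP, in the gas phase, all of them; no structure is optimised anew for the other kind of energy: geometries and harmonic frequencies are those of B3LYP-D3(BJ)/def2-SVP; which barrier is the lower is said only for gaps over 1.0 kcal/mol; for the free energies every molecule counts as an ideal gas at 1 atm and 298.15 K; from two separated molecules a barrier in free energy also counts the free motion that is lost when the two move as one at the saddle point, which the electronic energy leaves out.

For the ethyl member the barrier in electronic energy is 7.2 kcal/mol, for the 4-chlorophenyl member it is 8.0 kcal/mol, a gap of 0.8 kcal/mol: too close to call.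

The ethyl member's barrier stands at 20.6 kcal/mol and the 4-chlorophenyl member's at 22.2 kcal/mol in free energy, a gap of 1.6 kcal/mol with the ethyl member as the lower.

From electronic energy to free energy the ethyl member's barrier moves by +13.4 kcal/mol and the 4-chlorophenyl member's by +14.2 kcal/mol; the 4-chlorophenyl member's barrier less the ethyl member's makes a gap of +0.8 kcal/mol before the change and of +1.6 kcal/mol after, a move of 0.8 kcal/mol.

For the 60 pairs counted in this class, which 45 reactions make up, barriers move by 12.4 kcal/mol in the median, gaps by 0.7 kcal/mol, each taken without its sign; in eight of ten pairs the gap moves by 1.2 kcal/mol at most; 44 of the pairs have a gap that is called in electronic energy: in free energy the order is kept in 36 of these, turned round in none and too close to call in 8; this pair is one of those counted.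

For a further pair of this class, the gap in electronic energy stands for the gap in free energy, give or take 1.2 kcal/mol in eight cases of ten; the barriers themselves move at least twice as far: 12.4 kcal/mol in the median against 0.7 kcal/mol; what is counted is what the change of the kind of energy does to a pair's gap, not the error of the harmonic treatment.

This pair's gap moves by 0.8 kcal/mol, within the allowance of 1.2 kcal/mol; too close to call in electronic energy, the pair's order is called in free energy: the ethyl member has the lower barrier.

How often such an estimate holds was counted on some computed cases of the class; for further cases it may hold less often.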